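I look at the drawing before anything else: `CS(=O)(=O)[N:1]=[N+:4]=[N-:5].C[C:9]([N+](=O)[O-])=[CH2:7]>>CS(=O)(=O)[N:1]1[N:4]=[N:5][C@:9](C)([N+](=O)[O-])[CH2:7]1`. N1 carries the sulfonyl group. N5 is the bare terminal nitrogen of the azide. C9 carries a methyl group and a nitro group. C7 is a plain methylene end. The step drawn here, read from left to right, is a 1,3-dipolar cycloaddition of an azide to an alkene. I count what must change. Two new bonds are drawn: N1-C7 forms and N5-C9 forms. C7-C9 drops to a single bond. N1-N4 drops to a single bond. The product is a ring of five atoms.

How hard should this be? I start from the forecaster's reasoning. The forecaster reasoned that the sulfonyl group would drain electron density from the azide. The forecaster reasoned that the nitro group would leave the alkene electron-poor too. The forecaster expected a poor match of filled and empty orbitals between the two partners. It argued that N5 should prefer C7 over the nitro-bearing C9. Both penalties should push the barrier up. The forecaster reasoned that two sigma bonds replacing two pi bonds should make the ring closure run downhill. It expected the quaternary carbon and the retained nitrogen chain to hold back the gain.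

Now I need an energy. The setting, unless another is named: electronic energy, ωB97M-V/def2-TZVP//B3LYP-D3(BJ)/def2-SVP, the gas phase, with a barrier measured from the separated molecules. For this saddle point the calculation gives an 18.0 kcal/mol barrier at ωB97M-V/def2-TZVP//B3LYP-D3(BJ)/def2-SVP in the gas phase, in electronic energy, above the separated molecules. I commit to that as my reference. The blind forecast of 25.0 kcal/mol for the barrier in electronic energy above the separated molecules at ωB97M-V/def2-TZVP//B3LYP-D3(BJ)/def2-SVP in the gas phase lies 7.0 kcal/mol over the calculated value.

Next I change the kind of energy, one move at a time. The next entry is a 19.1 kcal/mol barrier at ωB97M-V/def2-TZVP//B3LYP-D3(BJ)/def2-SVP in the gas phase, in electronic energy with zero-point energy, above the separated molecules. Then comes an 18.6 kcal/mol barrier at ωB97M-V/def2-TZVP//B3LYP-D3(BJ)/def2-SVP in the gas phase, in enthalpy, above the separated molecules. I take the free energy of activation as the Gibbs energy gap between the transition state and its starting state, at a chosen temperature and standard state. Here I find a 33.1 kcal/mol barrier at ωB97M-V/def2-TZVP//B3LYP-D3(BJ)/def2-SVP in the gas phase, in free energy (harmonic, 1 atm), above the separated molecules. I treat the low modes next and get a 33.1 kcal/mol barrier at ωB97M-V/def2-TZVP//B3LYP-D3(BJ)/def2-SVP in the gas phase, in free energy (low modes after Grimme, 1 atm), above the separated molecules. I switch the standard state and have a 31.2 kcal/mol barrier at ωB97M-V/def2-TZVP//B3LYP-D3(BJ)/def2-SVP in the gas phase, in free energy (harmonic, 1 M), above the separated molecules. With both changes I arrive at a 31.2 kcal/mol barrier at ωB97M-V/def2-TZVP//B3LYP-D3(BJ)/def2-SVP in the gas phase, in free energy (low modes after Grimme, 1 M), above the separated molecules.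

Now the zero. I move my count to the other minimum. There I get a 25.3 kcal/mol barrier at ωB97M-V/def2-TZVP//B3LYP-D3(BJ)/def2-SVP in the gas phase, in electronic energy, above the complex of the two partners. In free energy I get a 28.4 kcal/mol barrier at ωB97M-V/def2-TZVP//B3LYP-D3(BJ)/def2-SVP in the gas phase, in free energy (harmonic, 1 M), above the complex of the two partners. I still want the distance between the two zeros. Counted from the complex of the two partners the barrier in electronic energy at B3LYP-D3(BJ)/def2-SVP in the gas phase is 11.3 kcal/mol higher than counted from the separated molecules. The depth of the complex is no sharp number here: in a double-zeta basis close partners borrow each other's basis functions, and that lowers both the complex and the transition state by a few kcal/mol against the separated molecules.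

Now I turn to where the step leads. The calculation reaches a reaction energy of -27.5 kcal/mol at ωB97M-V/def2-TZVP//B3LYP-D3(BJ)/def2-SVP in the gas phase, in electronic energy, between the separate, relaxed molecules of the two sides. The blind forecast of -24.0 kcal/mol for the reaction energy in electronic energy between the separate, relaxed molecules of the two sides at ωB97M-V/def2-TZVP//B3LYP-D3(BJ)/def2-SVP in the gas phase lies 3.5 kcal/mol over the calculated value. The path has a reaction energy of -20.2 kcal/mol at ωB97M-V/def2-TZVP//B3LYP-D3(BJ)/def2-SVP in the gas phase, in electronic energy, between the minima at the two ends of the path. I also note a reaction energy of -14.2 kcal/mol at B3LYP-D3(BJ)/def2-SVP in the gas phase, in electronic energy, between the minima at the two ends of the path.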